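`[CH2:1]=[O+:5][O-:3].CC(=O)O[CH:9]=[C:6](C)C`

An acetoxy group sits on C9 and two methyl groups sit on C6 in this drawing: `[CH2:1]=[O+:5][O-:3].CC(=O)O[CH:9]=[C:6](C)C>>CC(=O)O[C@H:9]1[O:3][O:5][CH2:1][C:6]1(C)C`. As drawn, from left to right, this step is a 1,3-dipolar cycloaddition of a carbonyl oxide to an alkene. The dipole is the carbonyl oxide `[CH2:1]=[O+:5][O-:3]`, a three-atom chain running from the methylene carbon C1 through O5, which carries the formal positive charge, to O3, which carries the formal negative charge. C1 and O5 are joined by a double bond, O5 and O3 by a single bond. The alkene `CC(=O)O[CH:9]=[C:6](C)C` has its double bond between C9 and C6. C9 holds one hydrogen besides the acetoxy oxygen, and C6 holds no hydrogen. The acetoxy group is an acetate ester joined to C9 through its single-bonded oxygen. The product `CC(=O)O[C@H:9]1[O:3][O:5][CH2:1][C:6]1(C)C` is one molecule with a five-membered ring of three carbons and two oxygens, and it carries no formal charges. Two bonds form: C1-C6 closes one side of the ring and O3-C9 closes the other. C1-O5 drops to a single bond, and C6-C9 drops to a single bond. C9 is drawn in the product with a defined configuration. Reaction energies are differences between the separate, relaxed molecules of the two sides; the energies are electronic, in the gas phase; the two levels differ in how the energy is computed, not in the structures: the geometries are those of B3LYP-D3(BJ)/def2-SVP. At B3LYP/def2-SVP this step's reaction energy is -62.9 kcal/mol; at B3LYP-D3(BJ)/def2-SVP it is -69.6 kcal/mol: a shift of -6.7 kcal/mol. For this class (241 counted steps), shifts run from -6.5 kcal/mol to -4.5 kcal/mol in eight cases of ten, with a median of -5.2 kcal/mol; among those counted, this step lies under that span. As to a further step of the class, take 5.2 kcal/mol off the value at B3LYP/def2-SVP, and the result estimates that step's reaction energy at B3LYP-D3(BJ)/def2-SVP, with a margin of 1.3 kcal/mol (how far that span reaches from its median); such a margin covers the move from one level to the other and says nothing of the error left at the second. Applied to this step, the rule turns -62.9 kcal/mol into -68.1 kcal/mol (less 5.2 kcal/mol); the calculation at B3LYP-D3(BJ)/def2-SVP has -69.6 kcal/mol, a gap of 1.5 kcal/mol, outside the margin.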